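`CC[C:6](C)=[N+:7]=[N-:8].COC(=O)C[C:3]#[CH:5]`

C6 in `CC[C:6](C)=[N+:7]=[N-:8]` carries a methyl and an ethyl group and is double-bonded to N7, which bears the positive formal charge; the negative charge stands on the end atom N8. In `COC(=O)C[C:3]#[CH:5]`, C5 of the triple bond C3-C5 carries a hydrogen, and C3 carries a methylene group that leads on to the methyl ester.

What joins what? The step is drawn as `CC[C:6](C)=[N+:7]=[N-:8].COC(=O)C[C:3]#[CH:5]>>CC[C@@:6]1(C)[N:7]=[N:8][CH:5]=[C:3]1CC(=O)OC`. C6-C3 forms and N8-C5 forms, so C6, N7, N8, C5 and C3 close into a five-membered ring in the product. C6-N7 drops to a single bond, and C3-C5 drops to a double bond. The step drawn here, read from left to right, is a 1,3-dipolar cycloaddition of a diazo compound to an alkyne.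

Which structures do the energies belong to? The saddle point and the minima on both sides were optimised at B3LYP-D3(BJ)/def2-SVP, and every other level named below is a single point on those geometries. At the saddle point the reacting atoms form a ring of five atoms.

How high is the saddle point at the level of the geometry, and what energy separates the two sides? Here the level is B3LYP-D3(BJ)/def2-SVP in the gas phase, energies are told in electronic energy and a barrier is measured from the separated molecules, save where something else is named. The step has to cross a barrier of 8.0 kcal/mol above the separated molecules, in electronic energy at B3LYP-D3(BJ)/def2-SVP in the gas phase. For the whole step the calculation finds a -59.6 kcal/mol reaction energy between the separate, relaxed molecules of the two sides, in electronic energy at B3LYP-D3(BJ)/def2-SVP in the gas phase.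

What does the first of the single points give for these two quantities? The saddle point now stands at a barrier of 15.9 kcal/mol above the separated molecules, in electronic energy at B3LYP/6-31G(d)//B3LYP-D3(BJ)/def2-SVP in the gas phase. The whole step comes to a -52.5 kcal/mol reaction energy between the separate, relaxed molecules of the two sides, in electronic energy at B3LYP/6-31G(d)//B3LYP-D3(BJ)/def2-SVP in the gas phase. Going from B3LYP-D3(BJ)/def2-SVP to B3LYP/6-31G(d)//B3LYP-D3(BJ)/def2-SVP, in electronic energy in the gas phase, raises the barrier, counted from the separated molecules, by 7.9 kcal/mol.

Then comes another functional and another basis set: what does M06-2X/6-311+G(d,p) give for the two quantities? This single point yields a barrier of 11.5 kcal/mol above the separated molecules, in electronic energy at M06-2X/6-311+G(d,p)//B3LYP-D3(BJ)/def2-SVP in the gas phase. For the step from end to end it yields a -59.9 kcal/mol reaction energy between the separate, relaxed molecules of the two sides, in electronic energy at M06-2X/6-311+G(d,p)//B3LYP-D3(BJ)/def2-SVP in the gas phase. Going from B3LYP-D3(BJ)/def2-SVP to M06-2X/6-311+G(d,p)//B3LYP-D3(BJ)/def2-SVP, in electronic energy in the gas phase, raises the barrier, counted from the separated molecules, by 3.5 kcal/mol.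

One level remains, ωB97X-D/def2-TZVP: what are its two values on these structures? The saddle point is found at a barrier of 13.8 kcal/mol above the separated molecules, in electronic energy at ωB97X-D/def2-TZVP//B3LYP-D3(BJ)/def2-SVP in the gas phase. The two ends of the step are separated by a -60.1 kcal/mol reaction energy between the separate, relaxed molecules of the two sides, in electronic energy at ωB97X-D/def2-TZVP//B3LYP-D3(BJ)/def2-SVP in the gas phase. Going from B3LYP-D3(BJ)/def2-SVP to ωB97X-D/def2-TZVP//B3LYP-D3(BJ)/def2-SVP, in electronic energy in the gas phase, raises the barrier, counted from the separated molecules, by 5.8 kcal/mol.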